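Two molecules, `COC(=O)[C:7](C)=[N+:9]=[N-:3]` and `C[C:2]#[C:6]Br`, and two ways of joining them. As a synthetic chemist I look at the reacting ends. In the first molecule the reacting chain runs C7, N9, N3: C7 carries the methyl and the ester group, and N3 is the terminal atom. In the second molecule C2 and C6 share a triple bond, with a methyl group on C2 and the bromine on C6. Each end of the chain has to find a carbon of that triple bond, and there are two ways to pair them up.

On the bromo-bearing carbon at nitrogen path, C7-C2 forms and N3-C6 forms, and the ring closes to `COC(=O)[C@:7]1(C)[N:9]=[N:3][C:6](Br)=[C:2]1C`, with the bromine on the carbon next to nitrogen. On the bromo-bearing carbon at carbon path the partners swap: C7-C6 forms and N3-C2 forms, giving `COC(=O)[C@@:7]1(C)[N:9]=[N:3][C:2](C)=[C:6]1Br`, with the bromine on the carbon next to C7. Both products have a ring of five atoms, and in both C7-N9 drops to a single bond and C2-C6 drops to a double bond.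

So three things are open. How far have the new bonds come when each path reaches its transition state? How high is each barrier, measured from the same two molecules? And what, if anything, tells the two transition states apart?

Start with the bonds. To keep the terms straight, by bond order is meant the Wiberg bond order in the IAO basis, by charge the IAO charge, at B3LYP-D3(BJ)/def2-SVP. On the bromo-bearing carbon at nitrogen path, the reacting atoms form a ring of five atoms at the transition state, with the ester carbonyl s-trans to the C7-N9 bond. C7-C2 has made 26% of its change in bond order at the transition state of the bromo-bearing carbon at nitrogen path, and N3-C6 has made 25% of its change in bond order. The bromo-bearing carbon at carbon path also has a ring of five reacting atoms and the ester carbonyl s-trans to the C7-N9 bond at its transition state. C7-C6 has made 27% of its change in bond order at the transition state of the bromo-bearing carbon at carbon path, and N3-C2 has made 24% of its change in bond order. As for position on the path, the transition state is early in both paths.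

Next, the height of each pass. Both paths set out from the same pair of molecules. Throughout, energies are given in electronic energy at ωB97M-V/def2-TZVP//B3LYP-D3(BJ)/def2-SVP in the gas phase, unless something else is named, and a barrier is counted from the separated molecules. Side by side, the barrier in electronic energy above the separated molecules at ωB97M-V/def2-TZVP//B3LYP-D3(BJ)/def2-SVP in the gas phase on the bromo-bearing carbon at carbon path, 17.7 kcal/mol, and that on the bromo-bearing carbon at nitrogen path, 18.5 kcal/mol, are about the same. Set as a gap, the barrier in electronic energy above the separated molecules at ωB97M-V/def2-TZVP//B3LYP-D3(BJ)/def2-SVP in the gas phase of the bromo-bearing carbon at nitrogen path and that of the bromo-bearing carbon at carbon path lie 0.8 kcal/mol apart, which counts as about the same. On the choice between the two, the bromo-bearing carbon at carbon path and the bromo-bearing carbon at nitrogen path lie too close to name a winner.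

The two ring products differ in where the bromine and the methyl group sit, and each has its own energy against the starting pair. The bromo-bearing carbon at nitrogen path comes to a reaction energy of -53.8 kcal/mol in electronic energy between the separate, relaxed molecules of the two sides at ωB97M-V/def2-TZVP//B3LYP-D3(BJ)/def2-SVP in the gas phase on the bromo-bearing carbon at nitrogen path. The bromo-bearing carbon at carbon path comes to a reaction energy of -54.8 kcal/mol in electronic energy between the separate, relaxed molecules of the two sides at ωB97M-V/def2-TZVP//B3LYP-D3(BJ)/def2-SVP in the gas phase on the bromo-bearing carbon at carbon path.

Now to the transition states themselves, atom by atom. C7 takes a new bond on both paths, and it can be held up side by side. The charge on C7 at the transition state of the bromo-bearing carbon at carbon path, -0.01 e, and that at the transition state of the bromo-bearing carbon at nitrogen path, -0.02 e, are about the same. Next come the bromine-bearing carbon C6, its partner C2, and N3. The calculation shows C6 with a charge of -0.22 e at the transition state of the bromo-bearing carbon at nitrogen path, beside C2 with a charge of -0.06 e and N3 with a charge of -0.05 e. Its rival shows C6 with a charge of -0.23 e at the transition state of the bromo-bearing carbon at carbon path, beside C2 with a charge of -0.05 e and N3 with a charge of -0.07 e.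

One last question: how far do the two barriers hang on the method? The barrier in electronic energy above the separated molecules at B3LYP-D3(BJ)/def2-SVP in the gas phase on the bromo-bearing carbon at carbon path, 13.7 kcal/mol, and that on the bromo-bearing carbon at nitrogen path, 14.6 kcal/mol, are about the same.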